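Study notes, structures first: `c1cccc2[C@](OC(c12)=O)(c1cc(Cl)c(OC[CH:9]=[CH2:8])[c:2]c1)c1ccc(O)c(Cl)c1>>O1[C@@](c2cc(c(cc2)O)Cl)(c2ccccc2C1=O)c1c[c:2]2[C@H:9](COc2c(Cl)c1)[CH2:8]`. On the left, C2 is the aromatic carbon with the unpaired electron. One neighbour is a ring carbon carrying hydrogen, and the other is the ring carbon bearing the allyl ether oxygen. One atom further round from that oxygen-bearing carbon sits the chlorine. The lactone carbon is attached para to the oxygen-bearing carbon, on the far side of the ring from the reacting atoms. In the allyl chain, a methylene sits on the oxygen, and C9 is the inner alkene carbon joined to it. C8 is the terminal methylene of the alkene.

The step is an attack of an aryl radical on an allyl group that makes a five-membered ring. C9-C2 forms, and the new ring runs through C2, C9, the methylene, the oxygen and the oxygen-bearing ring carbon. C8-C9 drops to a single bond, and the product as drawn has the unpaired electron on C8. No bond breaks as drawn.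

Two questions on geometry: how far apart are C2 and C9 in the transition structure, and what does the alkene bond look like there? The saddle point shows C9-C2 at 2.32 Å at the saddle point and a C8-C9 distance of 1.34 Å at the transition state. For comparison, the alkene on the left has C8-C9 of length 1.32 Å in the path's first minimum. The closed ring has C9-C2 measuring 1.52 Å at the end of the path and a C8-C9 distance of 1.48 Å at the end of the path.

Now the energies: how high is the climb, and where does the step finish? For the numbers here, counting starts at the minimum on the reactant side, with gas-phase free energy (298 K, 1 atm, Grimme's treatment of low modes). The energies and coordinates come from a neural network potential, OrbMol v2. For this closure the computation finds a barrier that comes to 2.7 kcal/mol. Next comes a reaction energy of -33.3 kcal/mol between the path's two minima. The path was followed from one starting conformer. The potential approximates ωB97M-V/def2-TZVPD.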